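`C/[CH:1]=[CH:9]/[CH:8]=[CH:4]\[C:7](c1ccoc1)=[C:2]=O`

A methyl group and a hydrogen sit on C1, the open end of the diene, and a furan ring sits on C7, the substituted carbon of the ketene, in the reaction `C/[CH:1]=[CH:9]/[CH:8]=[CH:4]\[C:7](c1ccoc1)=[C:2]=O>>C[C@H:1]1[CH:9]=[CH:8][CH:4]=[C:7](c2ccoc2)[C:2]1=O`. The step drawn here, read from left to right, is a six-electron ring closure of a dienylketene to a cyclohexa-2,4-dienone. The reactant `C/[CH:1]=[CH:9]/[CH:8]=[CH:4]\[C:7](=[C:2]=O)c1ccoc1` is an open chain that runs from C1 through C9, C8, C4 and C7 to C2, the central ketene carbon, which is bonded to C7 and to the oxygen. The C9-C1 double bond is drawn trans, and the C4-C8 double bond is drawn cis, with C9 and C7 on the same side of it. The ends of the chain join as the new bond C2-C1 forms. C9-C1 drops to a single bond, C8-C9 rises to a double bond, C4-C8 drops to a single bond, C7-C4 rises to a double bond, and C2-C7 drops to a single bond. The product `C[C@H:1]1[CH:9]=[CH:8][CH:4]=[C:7](c2ccoc2)[C:2]1=O` has a six-membered carbon ring, in which C2 is a ketone carbon and C1 is a stereocentre bearing the methyl group and a hydrogen. Gas phase, electronic energies, barriers from the reactant at its lowest located minimum; the geometries come from B3LYP-D3(BJ)/def2-SVP. From B3LYP-D3(BJ)/def2-SVP to B3LYP-D3(BJ)/def2-TZVP this step's barrier goes from 7.7 kcal/mol to 9.5 kcal/mol: by +1.8 kcal/mol. In its class 127 steps are computed alike, median move +1.3 kcal/mol; between +0.9 kcal/mol and +1.9 kcal/mol fall eight of ten moves: this step lies inside that span. What carries over to a next step computed alike is the barrier at B3LYP-D3(BJ)/def2-SVP plus the class's median, with an allowance of 0.6 kcal/mol, as an estimate of the barrier at B3LYP-D3(BJ)/def2-TZVP: for eight of ten or more of the counted steps the allowance was enough. Taken as it is, this step's barrier at B3LYP-D3(BJ)/def2-SVP misses the one at B3LYP-D3(BJ)/def2-TZVP by 1.8 kcal/mol; once the median is added the distance is 0.5 kcal/mol (the sum: 9.0 kcal/mol): within the allowance. This step belongs to the 127 steps counted.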